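Drawn groups first, on `c1(=O)c(C(=O)NCc2ccc(cc2)F)c[nH]c([c:1]1[O-:9])C(=O)N.[CH2:7](C(NC)=O)[Cl:6]>>N(Cc1ccc(cc1)F)C(=O)c1c[nH]c([c:1](c1=O)[O:9][CH2:7]C(=O)NC)C(=O)N.[Cl-:6]`. Call the anionic reactant the substrate and the other reactant the chloroacetamide. In the substrate, O9 carries the negative charge and sits on ring carbon C1. C1 has two ring neighbours: the carbon bearing the primary amide and the ring carbonyl carbon. The ring has six atoms and also carries a second amide group, the one with the fluorinated benzene ring. In the chloroacetamide, C7 is a methylene group between Cl6 and the amide carbonyl carbon. O9-C7 forms and C7-Cl6 breaks.

The step is a displacement of halide from an alkyl halide by an aryloxide.

The forecaster reasoned that O9 would be a weak nucleophile for an anion. It reasoned that the charge would be spread into the ring carbonyl (a mistake, as that group is cross-conjugated and it is the primary amide's carbonyl that can take the charge) and through the ring. The forecaster argued that O9 would have to give up much of this delocalisation on bonding. The forecaster thought the carbonyl next to C7 would ease the substitution at the saddle point. The forecaster assumed that ion-dipole attraction would bring the electronic energy of the saddle point close to that of the separated partners. It reasoned that joining two species would add an entropic penalty to the free energy. The forecaster judged that chloride would leave well only once sufficiently stretched. It concluded that the saddle point should be fairly typical to slightly late.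

Now the saddle point itself. The optimised structure has 1.84 Å for O9-C7 and 2.42 Å for C7-Cl6 at the saddle point, with O9-C7-Cl6 at 176° in the transition structure. The blind guess of 1.95 Å for O9-C7 at the saddle was 0.11 Å too long. On the leaving side, the forecast of 2.27 Å for C7-Cl6 came out 0.15 Å too short. For scale, the calculation yields C7-Cl6 measuring 1.79 Å at the path's reactant end and an O9-C7 distance of 1.44 Å at the product end.

Next, the bonding. GFN2-xTB yielded the Wiberg bond orders and the charges. The two reacting bonds come out with an O9-C7 bond order of 0.48 in the transition state and a C7-Cl6 bond order of 0.34. On the ring side, the computed structure shows a C1-O9 bond order of 1.25.

Which way does charge go between the partners? The substrate has given up charge at the transition state, and the chloroacetamide has taken up charge at the transition state.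

How high is the step?

The neural network potential OrbMol v2 supplied the structures and energies.

To fix the convention: gas-phase free energy (298 K, 1 atm, low modes after Grimme) is meant, measured from the isolated molecules, if nothing else is said. The calculation lands on a 24.5 kcal/mol barrier. The blind guess of 17.0 kcal/mol for the barrier lay 7.5 kcal/mol too low. The path began from one initial conformer.

And where does the step finish? The two sides differ by a reaction energy that comes to 20.4 kcal/mol between the separated, relaxed molecules of both sides. The potential was built to copy ωB97M-V in def2-TZVPD.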